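Which bonds have to be made and broken in `C[N:9](C)[CH2:2][C@@H:7](C)[O:1]O>>C[N:9](C)[C@@H:7](C)[CH2:2][O:1]O`? What changes in this step is this: a carbon-nitrogen bond forms, a carbon-oxygen bond forms, a carbon-nitrogen bond breaks and a carbon-oxygen bond breaks; the class of this step holds steps that start from one molecule, taken from two public data sets and computed anew, that share one pattern of such changes with it. Membership goes by the changing bonds and by which of them share an atom, not by what else the molecule bears; the largest member has 9 non-hydrogen atoms.

Now put labels on those four changes: C7-N9 forms and C2-O1 forms, while C7-O1 breaks and C2-N9 breaks. What molecule do you start from? It is a three-carbon chain with a dimethylamino group on its end carbon C2 and a hydroperoxide group on its middle carbon C7. What does each reacting atom bear? N9 is a tertiary amine nitrogen: it carries two methyl groups, and its third bond goes to C2. C2 is a methylene carbon, bonded to N9 and to C7. C7 carries one hydrogen and a methyl group, and it holds O1. O1 is the inner oxygen of the hydroperoxide group, bonded to the other oxygen, which ends in hydrogen. And at the saddle point? There C2, C7, N9 and O1 make up a ring of four reacting atoms. What is new in the product? The dimethylamino group now stands on C7, beside the methyl group and the hydrogen, and the methylene carbon C2 now bears the hydroperoxide group through O1.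

In this class one molecule passes through the saddle point; level, geometries and harmonic frequencies: B3LYP-D3(BJ)/def2-SVP, gas phase; both barriers count from the minimum at the reactant end of the path. A barrier with zero-point energy is the electronic barrier plus the change in the energy that vibrations retain at absolute zero. This step has an electronic barrier of 79.3 kcal/mol; with zero-point energy it stands at 76.6 kcal/mol: a correction of -2.7 kcal/mol. In the 104 steps counted for this class the median correction is -4.0 kcal/mol, four in five from -4.6 kcal/mol to -2.8 kcal/mol; this step's correction lies over that range. A margin of 1.2 kcal/mol around the electronic barrier less 4.0 kcal/mol took in at least four in five of these steps: keep it for a further step. Tried on this step: 79.3 kcal/mol with 4.0 kcal/mol taken off comes to 75.3 kcal/mol; the calculation gives 76.6 kcal/mol: 1.3 kcal/mol off, outside the margin.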